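The groups around the reacting atoms can be read straight off the drawing: `COC(=O)[C@H](CCCC[C@H](C)O)[C:8](C(=O)O)=[CH2:4].F[C:5](F)F>>COC(=O)[C@H](CCCC[C@H](C)O)[C:8](C(=O)O)[CH2:4][C:5](F)(F)F`. In the substrate, C4 is a methylene end with two hydrogens, double-bonded to C8. C8 carries a carboxylic acid group and is joined to a carbon that holds the methyl ester group and a chain of four methylene groups; that chain finishes in a carbon bearing a methyl group and a hydroxyl group. In the trifluoromethyl radical, the three fluorines sit on C5, the carbon with the unpaired electron. What happens here is an addition of a carbon radical at the methylene carbon of an alkene that bears a carbonyl group.

One bond forms, C4-C5, and none breaks. C4-C8 becomes a single bond, and the drawn product has its unpaired electron on C8. How close are C4 and C5 at the saddle point? How much has C4-C8 stretched there? What is the barrier, and how does the product side compare in energy?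

The transition state has C4-C5 at 2.47 Å at the saddle point, together with C4-C8 measuring 1.34 Å at the saddle. Beside this stands C4-C8 measuring 1.33 Å at the path's start. Then come C4-C5 measuring 1.52 Å at the path's product end and C4-C8 measuring 1.49 Å at the product end.

Now the energy. For this step, the scale is gas-phase free energy (low modes treated after Grimme, at 298 K and 1 atm), from the complex of both partners. Both energies and geometries rest on OrbMol v2 (a neural network potential). The substrate and the radical face a 2.4 kcal/mol barrier. The step closes with a reaction energy that comes to -37.8 kcal/mol from one end of the path to the other. The start is one located arrangement of the partners, in one conformer, which need not be the lowest. The potential was built to copy ωB97M-V with def2-TZVPD.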